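In `Br[C:3]#[N+:5][O-:9].O=C1CC[CH:6]=[C:8]1Br>>O=C1CC[C@@H:6]2[C:3](Br)=[N:5][O:9][C@:8]12Br`, the bonds to be made are C3-C6 and O9-C8. As drawn, from left to right, this step is a 1,3-dipolar cycloaddition of a nitrile oxide to an alkene. The nitrile oxide `[O-:9][N+:5]#[C:3]Br` is an open chain: bromine sits on C3, C3 is triple-bonded to N5, and N5 is bonded to O9, with a formal positive charge on N5 and a formal negative charge on O9. The alkene `O=C1CC[CH:6]=[C:8]1Br` is a cyclopentenone, a five-membered carbocycle that holds a ketone carbonyl, two methylene groups and the double bond C6-C8. C8 carries a bromine and is joined to the carbonyl carbon; C6 carries a hydrogen and is joined to a methylene carbon. C6-C8 drops to a single bond. C3-N5, a triple bond in the nitrile oxide, is a double bond in the product `O=C1CC[C@@H:6]2[C:3](Br)=[N:5][O:9][C@:8]12Br`, where N5 and O9 have no formal charge. The product contains a new five-membered ring of C3, N5, O9, C8 and C6, fused to the carbocycle along C6-C8. C6 and C8 are both drawn as stereocentres. Nothing was optimised in a solvent model: the gas-phase geometries are kept, and the energy in such a model is computed on them as they are; all barriers rest on electronic energies from B3LYP-D3(BJ)/def2-SVP; barriers are heights above the separated molecules. This step's barrier stands at 5.7 kcal/mol in the gas phase and at 6.3 kcal/mol in a conductor-like polarizable continuum model of toluene, and the shift is +0.6 kcal/mol. Taking the 1,540 counted steps of the class together, the median of the shifts is +0.9 kcal/mol, and +0.5 kcal/mol to +1.5 kcal/mol is the span of eight in ten; this step is one of the counted; it lies within that span. Turning to a further step of this class, add 0.9 kcal/mol to the value in the gas phase, and the result estimates that step's barrier in the conductor-like model of toluene; that estimate has a margin of 0.6 kcal/mol (so far does the span reach from its median); what the margin covers is the shift's spread among the counted steps, not a model's error; the margin of this class is larger than half of its median shift (0.6 kcal/mol against 0.9 kcal/mol): in eight of ten counted steps the barrier shifts the same way, by +0.5 kcal/mol at one end and +1.5 kcal/mol at the other. On the present step 5.7 kcal/mol plus 0.9 kcal/mol comes out at 6.6 kcal/mol; computed in the conductor-like model of toluene, the barrier is 6.3 kcal/mol; the gap, 0.3 kcal/mol, lies inside the margin; the barrier in the gas phase, left as it is, lies 0.6 kcal/mol from the value computed in the conductor-like model of toluene.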